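`C[N+:5](=[CH2:3])[CH2-:9].C[C:8]#[C:1]c1c(F)c(F)c(F)c(F)c1F`

Both reactions start from the same partner, `[CH2:3]=[N+:5]([CH2-:9])C`, and both bring it an alkyne with a methyl group on C8. In each, two bonds form, C3-C8 and C9-C1, and the product holds a five-membered ring of N5, C3, C8, C1 and C9. Drawn with labels, the pentafluorophenyl member is `C[N+:5](=[CH2:3])[CH2-:9].C[C:8]#[C:1]c1c(F)c(F)c(F)c(F)c1F>>C[N:5]1[CH2:3][C:8](C)=[C:1](c2c(F)c(F)c(F)c(F)c2F)[CH2:9]1`, and the 2-pyridyl member is `C[N+:5](=[CH2:3])[CH2-:9].C[C:8]#[C:1]c1ccccn1>>C[N:5]1[CH2:3][C:8](C)=[C:1](c2ccccn2)[CH2:9]1`.

One thing differs: the group on C1, pentafluorophenyl in one reaction and 2-pyridyl in the other. C1 gains a bond in this step. The change therefore stands directly on a reacting atom, and next to C8, which gains a bond as well. What has to be known? Does the swap touch the barrier, and in which direction? Does its effect stay at C9-C1, or does it reach C3-C8 too? Does it touch the point where the step ends?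

Any barrier needs its terms fixed: unless something else is named, an energy here is an electronic energy at ωB97M-V/def2-TZVP on geometries from B3LYP-D3(BJ)/def2-SVP in the gas phase and a barrier is counted from the complex of the two partners. Now the barrier itself: from the pentafluorophenyl member to the 2-pyridyl member the barrier in electronic energy above the complex of the two partners at ωB97M-V/def2-TZVP//B3LYP-D3(BJ)/def2-SVP in the gas phase goes up by 1.5 kcal/mol, from 3.8 kcal/mol to 5.3 kcal/mol.

A barrier is one number, and a careful reader wants to open up each transition state. That takes a measure of bonds and charges: by bond order is meant the Wiberg bond order in the IAO basis, by charge the IAO charge, at B3LYP-D3(BJ)/def2-SVP. Where on the path does each saddle point stand? The transition state is early in both members.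

Now the bonds. C9-C1 stands on the carbon that carries the changed group. C3-C8 stands on its neighbour. Do the two members part on how far these bonds have come, on the charges at C1, C3 and C9, or on how evenly the bonds change? The calculation finds that the two members are about the same in the mean share of their change in bond order that the two forming bonds have made, the charge on C3, the charge on C9, the charge on C1 and the synchronicity, all at the transition state.

What charge sits on C8, the alkyne carbon next to C1? The pentafluorophenyl member has a charge of -0.02 e on C8 at the transition state of the pentafluorophenyl member, and the 2-pyridyl member has a charge of -0.04 e on C8 at the transition state of the 2-pyridyl member.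

Where does the step end, once each ring has closed? The reaction energy in electronic energy between the minima at the two ends of the path at ωB97M-V/def2-TZVP//B3LYP-D3(BJ)/def2-SVP in the gas phase for the pentafluorophenyl member, -81.5 kcal/mol, and that for the 2-pyridyl member, -81.8 kcal/mol, are about the same.

One check remains, on how far the barriers hang on the method. The pentafluorophenyl member has a barrier for the pentafluorophenyl member of 2.5 kcal/mol in electronic energy above the complex of the two partners at B3LYP-D3(BJ)/def2-SVP in the gas phase. The 2-pyridyl member has a barrier for the 2-pyridyl member of 3.9 kcal/mol in electronic energy above the complex of the two partners at B3LYP-D3(BJ)/def2-SVP in the gas phase.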